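The forecaster had before it the two drawn structures, the list of bonds that change, and the name of the method and medium; it had no geometry, no energy and no bond order. The reactant is `C#[C:8][C:2](=O)/[CH:3]=[CH:7]\N` and the product is `C#[C:8][CH:7](N)[CH:3]=[C:2]=O`. In the reactant the alkynyl carbon C8 is bonded to the carbonyl carbon C2, and C7 carries the amino group. In the product C8 is bonded to C7, and C2 stands in a ketene unit. Between the two drawings C2-C8 breaks and C7-C8 forms. The reacting atoms C2, C3, C7 and C8 form a ring of four atoms at the transition state.

The forecaster pictured the saddle point as an arrangement in which C8 would be partly bonded to its old and its new partner at once. It reasoned that the amino group should push electron density toward the carbonyl group, and it thought that the receiving carbon would therefore suit a carbanion-like migrating carbon poorly. The forecaster concluded that C8 would sit at nearly equal distances from both partners. The forecaster judged the reactant to be a stable conjugated system, and it expected the product to lie above it in energy. The forecaster argued that this energy cost should shift the saddle point somewhat toward the product, so the forming bond was expected to be the shorter of the two. The forecaster held that the cost of the step and the tightness of the bridged geometry would make the barrier exceed ordinary pericyclic values. Its committed guess for the position of the transition state was central.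

The geometry comes before the energies. At the saddle point the calculation gives lengths of 1.91 Å for C7-C8 and 1.82 Å for C2-C8 at the transition state. The guess that the forming bond would be the shorter of the two does not hold. On what the electronic quantities mean here: the charges are IAO charges and the bond orders are of Wiberg's kind, in the IAO basis, at B3LYP-D3(BJ)/def2-SVP on the data set's geometries. The calculation then gives C7-C8 with a bond order of 0.48 at the transition state and C2-C8 with a bond order of 0.53. The two bonds of the carbon backbone appear as C2-C3 with a bond order of 1.48 and C3-C7 with a bond order of 1.07. On how the change is shared out: the two forming and breaking bonds have made 48% of their change in bond order on average. The calculation also gives a synchronicity of 0.97 at the transition state. The charge distribution of the four-membered ring shows C8 with a charge of -0.17 e at the transition state, C2 with a charge of 0.37 e and C7 with a charge of 0.11 e.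

The question of height needs a convention: unless something else is named, an energy here is an electronic energy at B3LYP-D3/TZVP in the gas phase, and a barrier is counted from the reactant as the data set optimised it on its own. The energies are the RGD1 data set's own, at B3LYP-D3/TZVP; the set assigned the saddle point to this reaction with a trained classifier and reports no path followed from it at a DFT level; bond orders and charges are ours, at B3LYP-D3(BJ)/def2-SVP on the data set's geometries. For the forward direction the calculation gives a 63.7 kcal/mol barrier in electronic energy at B3LYP-D3/TZVP in the gas phase (above the reactant as the data set optimised it on its own). For the balance between the two sides it gives a reaction energy of 22.1 kcal/mol in electronic energy at B3LYP-D3/TZVP in the gas phase (between the molecules of the two sides, each as the data set optimised it on its own). For the way back it gives a reverse barrier of 41.6 kcal/mol in electronic energy at B3LYP-D3/TZVP in the gas phase (above the product as the data set optimised it on its own).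

The guesses can now be taken one at a time. On where the transition state stands: the blind forecast that the transition state would be central holds: the transition state is central. On the forming bond: the blind forecast of 1.98 Å for C7-C8 at the transition state came out 0.07 Å too long, which counts as a hit. On the breaking bond: the forecast of 2.10 Å for C2-C8 came out 0.28 Å too long. On the height of the saddle point: the blind forecast of 44.0 kcal/mol for the barrier in electronic energy at B3LYP-D3/TZVP in the gas phase (above the reactant as the data set optimised it on its own) came out 19.7 kcal/mol too low.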